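Start with what sits on the reacting atoms in `Clc1ccccc1[C:9]#[N+:2][CH-:7]/[CH:5]=[CH:3]\[CH3:8]>>Clc1ccccc1/[CH:9]=[N:2]/[CH:7]=[CH:5]\[CH:3]=[CH2:8]`. What does C9 carry? It carries a benzene ring with a chlorine on the carbon next to the point of attachment, and a triple bond to N2, which bears the formal positive charge. And C8? It is a methyl group bonded to C3, with H8 as one of its three hydrogens. Between these two ends lies a chain: N2 is bonded to C7, a carbon with one hydrogen and the formal negative charge; C7 is bonded to C5; and C5 is double-bonded to C3. The step drawn here, read from left to right, is a [1,6] shift of hydrogen from a methyl group, cis to the dipole on the far carbon of the vinyl group, to the nitrile carbon of a C-vinyl nitrile ylide, giving a 2-azatriene. Which bonds change? The H8-C8 bond breaks and the H8-C9 bond forms. C8-C3 rises to a double bond, C3-C5 drops to a single bond, and C5-C7 rises to a double bond. What is new in the product? It is an open chain with no formal charges drawn: C9 now bears the former H8 and a double bond to nitrogen, and C8 is a methylene end. The two barriers told here count from the reactant at its lowest located minimum; in this class one molecule passes through the saddle point; all at B3LYP-D3(BJ)/def2-SVP in the gas phase, the geometries and harmonic frequencies too. Zero-point energy is what a molecule's vibrations keep at absolute zero; a barrier takes in its change from starting point to saddle point. This step's barrier: 11.6 kcal/mol in electronic energy, 9.7 kcal/mol with zero-point energy; the correction is -1.9 kcal/mol. Over 166 counted steps of the class: a median correction of -2.2 kcal/mol, -2.5 kcal/mol to -2.0 kcal/mol for four in five; this step's correction lies over that range. The rule to carry over: electronic barrier less 2.2 kcal/mol gives the barrier with zero-point energy, within 0.3 kcal/mol for at least four in five counted steps. Tried on this step: 11.6 kcal/mol with 2.2 kcal/mol taken off comes to 9.4 kcal/mol; the calculation gives 9.7 kcal/mol: 0.3 kcal/mol off, inside the margin; the margin is the greater distance from the median to an end of the range, so a step past the end nearer the median may still fall inside it.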